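To get from left to right in `CC(C)(C)C[C:5]#[CH:8].C[B:1](Cl)[Cl:3]>>CC(C)(C)C/[C:5](=[CH:8]/[Cl:3])[B:1](C)Cl` I have to make C5-B1 and C8-Cl3 and break B1-Cl3. As drawn, from left to right, this step is a haloboration of an alkyne, boron and the halogen adding to one side over four centres. Reading the drawing, boron starts with a methyl group and two chlorines, and one of those chlorines, Cl3, ends on C8, the alkyne carbon that carries hydrogen. Boron ends on C5, the alkyne carbon that carries the chain with the tert-butyl group. C5-C8 is drawn triple on the left and double on the right. Boron keeps its methyl group and its other chlorine.

Anyone planning around this step wants to know how hard it is. How high is the climb? Counted from where? How much does the figure move when the method changes, and how much when a solvent comes in? And where does the step end up?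

First the convention: unless the sentence names something else, read every energy as electronic energy at ωB97M-V/def2-TZVP on geometries from B3LYP-D3(BJ)/def2-SVP in the gas phase and every barrier as measured from the separated molecules. This addition faces a barrier that comes to 18.5 kcal/mol above the separated molecules, in electronic energy at ωB97M-V/def2-TZVP//B3LYP-D3(BJ)/def2-SVP in the gas phase. The two molecules also meet in a complex at the reactant end of the path, and that minimum is a starting point of its own. From that minimum the same saddle point has a barrier that comes to 23.2 kcal/mol above the complex of the two partners, in electronic energy at ωB97M-V/def2-TZVP//B3LYP-D3(BJ)/def2-SVP in the gas phase. For the method that produced the geometries, the two zeros stand apart as well: counted from the complex of the two partners the barrier in electronic energy at B3LYP-D3(BJ)/def2-SVP in the gas phase is 6.7 kcal/mol higher than counted from the separated molecules. The depth of the complex is no sharp number here: in a double-zeta basis close partners borrow each other's basis functions, and that lowers both the complex and the transition state by a few kcal/mol against the separated molecules.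

Now I hold the structures still and swap the method. Level after level on the same structures (the saddle point and the minima on both sides, from B3LYP-D3(BJ)/def2-SVP), the barrier in electronic energy above the separated molecules in the gas phase reads 15.0 kcal/mol at B3LYP-D3(BJ)/def2-SVP, 22.8 kcal/mol at B3LYP/6-31G(d), 14.1 kcal/mol at B3LYP-D3(BJ)/6-31G(d), 14.9 kcal/mol at PBE0-D3(BJ)/def2-TZVP and 18.5 kcal/mol at ωB97M-V/def2-TZVP. Each of these can be set against the method that produced the geometries, one comparison at a time. Against that reference, from B3LYP-D3(BJ)/def2-SVP to B3LYP/6-31G(d)//B3LYP-D3(BJ)/def2-SVP the barrier, counted from the separated molecules, rises by 7.8 kcal/mol; both barriers are in electronic energy in the gas phase. Against the same reference, from B3LYP-D3(BJ)/def2-SVP to B3LYP-D3(BJ)/6-31G(d)//B3LYP-D3(BJ)/def2-SVP the barrier, counted from the separated molecules, moves by 0.9 kcal/mol: the two values count as about the same; both barriers are in electronic energy in the gas phase. The remaining comparison is this one: from B3LYP-D3(BJ)/def2-SVP to PBE0-D3(BJ)/def2-TZVP//B3LYP-D3(BJ)/def2-SVP the barrier, counted from the separated molecules, moves by 0.1 kcal/mol: the two values count as about the same; both barriers are in electronic energy in the gas phase.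

The medium comes last, with two solvents, each treated with two continuum models. One solvent comes in both models: going from the gas phase to a conductor-like polarizable continuum model of acetonitrile at B3LYP-D3(BJ)/def2-SVP, in electronic energy, lowers the barrier, counted from the separated molecules, by 2.2 kcal/mol, and going from the gas phase to the SMD (solvation model based on density) continuum model of acetonitrile at B3LYP-D3(BJ)/def2-SVP, in electronic energy, lowers the barrier, counted from the separated molecules, by 2.1 kcal/mol. The other solvent comes in both models as well: going from the gas phase to a conductor-like polarizable continuum model of toluene at B3LYP-D3(BJ)/def2-SVP, in electronic energy, lowers the barrier, counted from the separated molecules, by 1.1 kcal/mol, and going from the gas phase to the SMD (solvation model based on density) continuum model of toluene at B3LYP-D3(BJ)/def2-SVP, in electronic energy, moves the barrier, counted from the separated molecules, by 0.8 kcal/mol: the two values count as about the same.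

That leaves the product, with boron on C5 and chlorine on C8. The step has a -8.1 kcal/mol reaction energy between the minima at the two ends of the path, in electronic energy at B3LYP-D3(BJ)/def2-SVP in the gas phase. The path has a -6.7 kcal/mol reaction energy between the minima at the two ends of the path, in electronic energy at ωB97M-V/def2-TZVP//B3LYP-D3(BJ)/def2-SVP in the gas phase.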